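The question is how high the barrier is for the addition of `[H][H]` to `C=[C:6]=[N:9][CH:8]=[CH2:4]`, giving `C=[CH:6]/[N:9]=[CH:8]\[CH3:4]`, and how far that number differs from level to level. C4-Ha forms, C6-Hb forms and Hb-Ha breaks. The two hydrogen atoms end up on the two ends of the chain C4, C8, N9, C6. Within that chain, as drawn, C6-N9 drops to a single bond, C8-N9 rises to a double bond and C4-C8 drops to a single bond. At the saddle point the reacting atoms C4, C8, N9, C6, Hb and Ha form a ring of six atoms. The saddle point and the minima on both sides were optimised at B3LYP-D3(BJ)/def2-SVP, and every other level named here is a single point on those geometries. Two things are open. How high is the barrier at the level of the geometry? And what does each single-point level give, with what shift against it? Energies are given in electronic energy at B3LYP-D3(BJ)/def2-SVP in the gas phase, unless something else is named, and a barrier is counted from the separated molecules. The reference number is a barrier in electronic energy above the separated molecules at B3LYP-D3(BJ)/def2-SVP in the gas phase that comes to 23.5 kcal/mol. Next comes B3LYP/def2-SVP, which shares its basis set with the level of the geometry. There the calculation finds a barrier in electronic energy above the separated molecules at B3LYP/def2-SVP//B3LYP-D3(BJ)/def2-SVP in the gas phase that comes to 27.0 kcal/mol. In electronic energy in the gas phase, the change from B3LYP-D3(BJ)/def2-SVP to B3LYP/def2-SVP//B3LYP-D3(BJ)/def2-SVP raises the barrier, counted from the separated molecules, by 3.5 kcal/mol. One level remains, with a functional and a basis set of its own. On the same optimised structures it yields a barrier in electronic energy above the separated molecules at M06-2X/def2-TZVP//B3LYP-D3(BJ)/def2-SVP in the gas phase that comes to 29.7 kcal/mol. In electronic energy in the gas phase, the change from B3LYP-D3(BJ)/def2-SVP to M06-2X/def2-TZVP//B3LYP-D3(BJ)/def2-SVP raises the barrier, counted from the separated molecules, by 6.2 kcal/mol.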